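In the reaction `CC(=O)[C:4]#[N+:7][O-:6].Fc1ccc([C:2]#[CH:3])cc1>>CC(=O)[c:4]1[n:7][o:6][c:2](-c2ccc(F)cc2)[cH:3]1`, the acetyl group sits directly on C4, the carbon end of the nitrile oxide unit, and the para-fluorophenyl group sits directly on C2, the inner carbon of the alkyne. The step drawn here, read from left to right, is a 1,3-dipolar cycloaddition of a nitrile oxide to an alkyne. The nitrile oxide molecule is an unbranched chain: a methyl group, the carbonyl carbon of the ketone, then C4, N7 and O6 in a row. C4 bears no hydrogen; its two neighbours are the carbonyl carbon and N7, to which it is joined by a triple bond. N7 carries a formal positive charge, and O6, the terminal atom of the chain, carries a formal negative charge. The carbonyl oxygen of the acetyl group is a separate atom from O6, and none of its bonds changes. The alkyne is terminal: C3 bears one hydrogen and is joined by a triple bond to C2. C2 bears the aromatic ring, on which the fluorine stands para to the alkyne. The reacting ends are C4 and O6 of the one molecule and C3 and C2 of the other. The pairing as drawn joins C4 to C3, the carbon with the hydrogen, and O6 to C2, the carbon with the aromatic ring. Two new bonds form, C4-C3 and O6-C2. C4-N7 drops to a double bond, and C3-C2 drops to a double bond. No atom is lost from either molecule, and no hydrogen changes its carbon. The product is an isoxazole, a new five-membered ring that contains the oxygen and the nitrogen as neighbours; it carries no formal charges, with the acetyl group on C4, a hydrogen on C3 and the para-fluorophenyl group on C2. In this class two molecules meet at the saddle point; level, geometries and harmonic frequencies: B3LYP-D3(BJ)/def2-SVP; ideal gases, 298.15 K, 1 atm each; barriers count from the separated molecules. Added here are the changes in zero-point energy and thermal enthalpy and the entropy term, which is minus the temperature times the change in entropy. In electronic energy 4.3 kcal/mol, in free energy 15.5 kcal/mol: this reaction's correction comes to +11.2 kcal/mol. The entropy term alone comes to +11.0 kcal/mol: at the saddle point two molecules move as one unit, and free motion has turned into vibration. 118 reactions of the class are counted: their median correction is +13.4 kcal/mol, and four of five run from +11.8 kcal/mol to +15.2 kcal/mol; here it lies under that range. For a further reaction of the class: its electronic barrier plus 13.4 kcal/mol, margin 1.8 kcal/mol: enough in at least four of five counted reactions. Here: 4.3 kcal/mol plus 13.4 kcal/mol makes 17.7 kcal/mol, against 15.5 kcal/mol computed: 2.2 kcal/mol apart, outside the margin.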